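Which bonds have to be made and broken in `COC(=O)[C:8]#[N+:6][S-:3].CO/[CH:4]=[CH:5]/C=O>>COC(=O)[C:8]1=[N:6][S:3][C@H:4](OC)[C@H:5]1C=O`? Two bonds form, C8-C5 and S3-C4. C8-N6 drops to a double bond, and C5-C4 drops to a single bond. Nothing is broken outright.

What do the drawn structures say about the partners? In the first molecule C8 carries the ester group and is triply bonded to N6, N6 has a formal positive charge, and S3, bonded to N6, has a formal negative charge. In the second molecule C4 carries the methoxy group, C5 carries the aldehyde group, and these two groups stand trans across the double bond. The product has lost both formal charges. Its five-membered ring runs through C8, N6, S3, C4 and C5, and C4 and C5 are now stereocentres.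

As drawn, from left to right, this step is a 1,3-dipolar cycloaddition of a nitrile sulfide to an alkene.

Where were the structures found? The saddle point and the minima on both sides of it were optimised at B3LYP-D3(BJ)/def2-SVP, and each other level in this account is a single point on those geometries. Three questions remain open. How high is the barrier at the level of the geometry? What happens to that number when the count starts at the complex of the partners? How far does it differ at the other levels?

Start with the level of the geometry. Barriers are counted from the separated molecules; unless something else is named they are given in electronic energy, in the gas phase, at B3LYP-D3(BJ)/def2-SVP. For the step from the two free molecules, the calculation finds a 1.3 kcal/mol barrier in electronic energy above the separated molecules at B3LYP-D3(BJ)/def2-SVP in the gas phase.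

Now the second of the open questions. Here the step has a 10.0 kcal/mol barrier in electronic energy above the complex of the two partners at B3LYP-D3(BJ)/def2-SVP in the gas phase. Counted from the complex of the two partners the barrier in electronic energy at B3LYP-D3(BJ)/def2-SVP in the gas phase is 8.7 kcal/mol higher than counted from the separated molecules. Keep basis-set superposition in mind: with a double-zeta basis, partners that sit close use each other's basis functions, so the complex and the saddle point both come out a few kcal/mol too low relative to the separated molecules.

What does the product side come to? For the path from the two reactants to the ring, the computed value is a -39.7 kcal/mol reaction energy in electronic energy between the separate, relaxed molecules of the two sides at B3LYP-D3(BJ)/def2-SVP in the gas phase.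

The two remaining levels differ from the level of the geometry in the basis set. What does B3LYP-D3(BJ)/6-31G(d) give? A single point there yields a 1.8 kcal/mol barrier in electronic energy above the separated molecules at B3LYP-D3(BJ)/6-31G(d)//B3LYP-D3(BJ)/def2-SVP in the gas phase. From the complex, the step has a 9.3 kcal/mol barrier in electronic energy above the complex of the two partners at B3LYP-D3(BJ)/6-31G(d)//B3LYP-D3(BJ)/def2-SVP in the gas phase. In electronic energy in the gas phase, the change from B3LYP-D3(BJ)/def2-SVP to B3LYP-D3(BJ)/6-31G(d)//B3LYP-D3(BJ)/def2-SVP moves the barrier, counted from the separated molecules, by 0.5 kcal/mol, which counts as about the same. The ring product then stands at a -41.1 kcal/mol reaction energy in electronic energy between the separate, relaxed molecules of the two sides at B3LYP-D3(BJ)/6-31G(d)//B3LYP-D3(BJ)/def2-SVP in the gas phase.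

And B3LYP-D3(BJ)/def2-TZVP? Here the saddle point comes out with a 5.4 kcal/mol barrier in electronic energy above the separated molecules at B3LYP-D3(BJ)/def2-TZVP//B3LYP-D3(BJ)/def2-SVP in the gas phase. In electronic energy in the gas phase, the change from B3LYP-D3(BJ)/def2-SVP to B3LYP-D3(BJ)/def2-TZVP//B3LYP-D3(BJ)/def2-SVP raises the barrier, counted from the separated molecules, by 4.1 kcal/mol. For the product side, this last single point has a -36.3 kcal/mol reaction energy in electronic energy between the separate, relaxed molecules of the two sides at B3LYP-D3(BJ)/def2-TZVP//B3LYP-D3(BJ)/def2-SVP in the gas phase. Outside that comparison, for steps of this kind the more reliable ωB97M-V/def2-TZVP puts the reaction energy about 11 kcal/mol lower than B3LYP-D3(BJ)/def2-TZVP does, which would make it about -47 kcal/mol for this step. ωB97M-V/def2-TZVP also gives this step a barrier of 7.1 kcal/mol above the separated molecules, though there it is not clearly the better level.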